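`Fc1cccc(/[CH:3]=[CH:9]\[CH2:4][N:6]=[N+:5]=[N-:7])c1`

Let us stay with the structures for a while. On the left of the board, C3 carries the benzene ring, and that ring has a fluorine meta to C3. C3 is joined by a double bond to C9, C9 is joined to C4, and C4 is a methylene end that holds the azide group through N6. Within the azide group, N6 is joined to the central N5, and N5 to the terminal N7. Here is the whole step as drawn: `Fc1cccc(/[CH:3]=[CH:9]\[CH2:4][N:6]=[N+:5]=[N-:7])c1>>Fc1cccc([C@@H:3]([N:7]=[N+:5]=[N-:6])[CH:9]=[CH2:4])c1`.

On the right, C3 carries the benzene ring and the azide group, which now stands on C3 through N7. N6 is now the terminal nitrogen, and C9 and C4 make up a vinyl group on C3. The ring and its fluorine are drawn alike on both sides. So N7-C3 forms and N6-C4 breaks in the same step. C3-C9 drops to a single bond, and C4-C9 rises to a double bond. N7-N5 and N5-N6 are drawn double on both sides of the arrow.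

The step drawn here, read from left to right, is a [3,3]-sigmatropic shift of an allylic azide (Winstein rearrangement). The path has a single stage.

Now we walk along the path, and we need our conventions on the board. The level is B3LYP-D3(BJ)/def2-SVP in the gas phase and the energies are given in electronic energy, unless something else is named; a barrier is counted from the minimum at the reactant end of the path. Bond orders are Wiberg bond orders in the IAO basis.

We watch two pairs of atoms, N7 with C3 and N6 with C4. For these two pairs, the point at 24% of the stretch of the path in which the bonds change has an electronic energy at B3LYP-D3(BJ)/def2-SVP in the gas phase of 18.6 kcal/mol above the minimum at the reactant end of the path, with 2.45 Å for N7-C3 (bond order 0.11), 1.77 Å for N6-C4 (0.69).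

Where on the way does the transition state lie? The transition state lies at 51% of the stretch of the path in which the bonds change. And how does that place read when we judge it by the bonds themselves? Judged by how far the bond changes have come at the transition state, 51% on average (under 40% early, over 60% late), the transition state is central; the per cent of the stretch says where it lies on the way, which is another measure.

How high does the transition state stand? The climb comes out as a 25.8 kcal/mol barrier above the minimum at the reactant end of the path, in electronic energy at B3LYP-D3(BJ)/def2-SVP in the gas phase, and beside it stands a 28.4 kcal/mol barrier above the minimum at the reactant end of the path, in electronic energy at ωB97M-V/def2-TZVP//B3LYP-D3(BJ)/def2-SVP in the gas phase.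

Do N7-C3 and N6-C4 change together, or does one of them run ahead of the other? Along the path N7-C3 lags behind N6-C4. At which places on the path does each of these two bonds reach the midpoint of its change? N6-C4 reaches half of its change at 39% of the stretch of the path in which the bonds change, and N7-C3 reaches half of its change at 63% of that stretch.

Now we return to N7 with C3 and to N6 with C4: the point at 97% of the stretch of the path in which the bonds change has an electronic energy at B3LYP-D3(BJ)/def2-SVP in the gas phase of 11.6 kcal/mol above the minimum at the reactant end of the path, with 1.56 Å for N7-C3 (bond order 0.85), 2.70 Å for N6-C4 (0.04). From the point at 97% of that stretch the energy has 8.5 kcal/mol yet to fall to the minimum at the product end of the path. The calculation gives a reaction energy between the minima at the two ends of the path, in electronic energy at B3LYP-D3(BJ)/def2-SVP in the gas phase that comes to 3.1 kcal/mol.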